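`c1(ccc(S(N(C)CC(=O)N(Cc2ccc(C(C)(C)C)cc2)c2ccc(C(=O)O)c(OC[CH:7]=[CH2:6])[c:4]2)(=O)=O)cc1)C`

The bonds to look at are C7-C4 and C6-C7, in this reaction: `c1(ccc(S(N(C)CC(=O)N(Cc2ccc(C(C)(C)C)cc2)c2ccc(C(=O)O)c(OC[CH:7]=[CH2:6])[c:4]2)(=O)=O)cc1)C>>c1c(C(C)(C)C)ccc(CN(c2ccc(C(=O)O)c3OC[C@H:7]([CH2:6])[c:4]23)C(CN(S(c2ccc(cc2)C)(=O)=O)C)=O)c1`. Read left to right, the step is a five-membered ring closure by an aryl radical onto an allyl group. C7-C4 forms. C6-C7 becomes single. C4 is the ring carbon with the unpaired electron, and it stands between the carbon carrying the allyl oxygen and the carbon carrying the amide nitrogen. C7 is the inner carbon of the alkene, joined through a methylene group to that oxygen, and C6 is the terminal carbon of the alkene. The carboxylic acid group sits on the arene next to the oxygen-bearing carbon. In the product, C7 is a member of the new ring and bears a hydrogen, and C6 hangs off it as a methylene group with the unpaired electron. How far apart are C7 and C4 in the transition structure, and has C6-C7 stretched there? The transition state has C7-C4 at 2.33 Å at the saddle point and a C6-C7 distance of 1.34 Å in the transition structure. For comparison, the calculation yields a C6-C7 distance of 1.32 Å at the reactant end and a C6-C7 distance of 1.49 Å at the path's product end. The closed ring carries C7-C4 measuring 1.52 Å at the end of the path. How high is the climb to that transition state, and where does the step finish? Now the energies: the measure is gas-phase electronic energy, from the reactant-side minimum. The neural network potential OrbMol v2 gave both geometries and energies. The calculation puts the closure behind a 3.7 kcal/mol barrier. The step comes out with a reaction energy of -33.8 kcal/mol, between the minima at either end. The path started from a single initial conformer. The potential was fitted to ωB97M-V with def2-TZVPD.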